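Which bonds change in the step `COC(=O)[C:9]1=[C:1](Cl)[C@@H:4]2CC[C@H:8]1[C:6]2=[O:3]>>COC(=O)[C:9]1=[CH:8]CC[CH:4]=[C:1]1Cl.[C-:6]#[O+:3]`, and what does its computed barrier say about a further step?

As drawn, from left to right, this step is a cheletropic loss of carbon monoxide from a cyclic ketone to a diene.

The bonds to break are C4-C6 and C8-C6, and no bond forms. The reactant `COC(=O)[C:9]1=[C:1](Cl)[C@@H:4]2CC[C@H:8]1[C:6]2=[O:3]` is a bridged bicyclic ketone in which C4 and C8 are the bridgeheads, each bearing one hydrogen. Three bridges join them: C6 alone, which carries O3 as its carbonyl oxygen; two methylene groups; and the pair C1 and C9, double-bonded to each other. C1 bears chlorine, and C9 bears the methyl ester group. With C6 gone, C1-C9 drops to a single bond, C4-C1 rises to a double bond and C9-C8 rises to a double bond. The product `COC(=O)[C:9]1=[CH:8]CC[CH:4]=[C:1]1Cl` is a six-membered ring of C4, C1, C9, C8 and the two methylene carbons, and its diene runs from C4 to C8. The other product `[C-:6]#[O+:3]` is carbon monoxide, with C6 and O3 joined by a triple bond, a formal negative charge on C6 and a formal positive charge on O3.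

The structures are the gas-phase ones throughout, and a solvent model is laid on them in single-point calculations; a barrier is counted from the reactant at its lowest located minimum; all barriers rest on electronic energies from B3LYP-D3(BJ)/def2-SVP. From the gas phase to a conductor-like polarizable continuum model of toluene this step's barrier goes from 35.3 kcal/mol to 36.0 kcal/mol; that makes a shift of +0.7 kcal/mol. Taking the 453 counted steps of the class together, the shift of the barrier has +1.1 kcal/mol as its median and +0.6 kcal/mol to +1.4 kcal/mol as the span of eight in ten; this step is one of the counted; it lies within that span. When a further step of the class is taken up, the barrier in the gas phase plus 1.1 kcal/mol serves as the estimate of the one in the conductor-like model of toluene; the margin that goes with the estimate is 0.5 kcal/mol, the farthest that the span runs from its median; the margin is on the shift alone, not on how true the continuum model is. On the present step 35.3 kcal/mol plus 1.1 kcal/mol comes out at 36.4 kcal/mol, beside 36.0 kcal/mol computed in the conductor-like model of toluene, a distance of 0.4 kcal/mol, inside the margin; had nothing been added, 0.7 kcal/mol would lie between the two.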